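A: Here is the molecule. `CCc1c[cH:6][c:1](-[c:8]2[cH:3]ccc[c:10]2[O:9]CC(=O)Nc2ccc3c(C)c(CC(=O)O)c(=O)oc3c2)[c:2]([F:5])c1F`

B: Start at the acid end. A carboxylic acid hangs by one methylene from a coumarin, a lactone ring fused to a benzene ring, and a methyl group sits beside that side chain on the lactone ring.

A: The benzene half of the coumarin carries an amide nitrogen. The amide carbonyl leads through a methylene to the ether oxygen O9.

B: O9 is bonded to C10 of a benzene ring, and the neighbouring C8 carries the bond to C1 of another benzene ring. That last ring holds F5 on C2, a further fluorine beside it, and then an ethyl group at the far end of the molecule.

A: Where do the geometries and energies for this molecule come from?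

B: Both energies and geometries were obtained with a neural network potential, OrbMol v2.

A: Then take the moving part, C8-C1, the bond joining the two benzene rings. The motion is a biaryl-type turn through the plane.

B: Which atoms flank that bond?

A: Of the four atoms beside the axis, C3 bears a hydrogen, C10 bears an ether oxygen, C6 bears a hydrogen and C2 bears a fluorine.

B: Which pairs meet as the rings pass through the plane?

A: In the flat form C10 lines up with C6, and C3 with C2.

B: How far does the twist travel?

A: The twist about C8-C1 is about 70° before the turn, 1° in the transition state and about 60° after the turn. At the saddle point the dihedral angle C10-C8-C1-C2 comes to 180°.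

B: How tight do the contacts get?

A: At the saddle point, where C10 meets C6, O9···H6 is down to 1.98 Å. Where C3 passes C2, H3···F5 closes to 1.94 Å at the saddle.

B: Does the frame around the axis give way at all?

A: C8-C1 moves from 1.49 Å before the turn to 1.50 Å at the saddle and to 1.49 Å after the turn. The angle C8-C1-C2 is 120° before the turn, 123° in the transition state and 121° after the turn.

B: And how high is the passage?

A: First a word on the footing. The potential imitates ωB97M-V in def2-TZVPD.

B: Go on.

A: Energies are gas-phase electronic energy, measured from the starting form. The turn crosses a saddle point 8.8 kcal/mol above the start. The path started from a single initial conformer.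

B: How do the two ends of the path compare?

A: The second minimum sits 1.4 kcal/mol above the first. From there the path climbs a return barrier of 7.4 kcal/mol.

B: Was the other passage, with the pairs exchanged, computed as well?

A: The passage with C10 facing C2 was not computed.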